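The azide `Fc1ccc([N:4]=[N+:6]=[N-:8])cc1` has a chain of three nitrogens: N4 carries the fluorinated aryl ring, N6 sits in the middle with a formal positive charge, and N8 at the other end bears a formal negative charge and no substituent. The alkene `C/[CH:7]=[CH:9]\CC#N` has two different ends, with a methyl group on C7 and a cyanomethyl group on C9, and these two groups are cis across the double bond. The cyano group stands one saturated carbon away from C9. The two molecules can join end to end in two ways, and each way closes a five-membered ring from N4, N6, N8, C7 and C9.

Path 1 is drawn as `Fc1ccc([N:4]=[N+:6]=[N-:8])cc1.C/[CH:7]=[CH:9]\CC#N>>C[C@@H:7]1[N:4](c2ccc(F)cc2)[N:6]=[N:8][C@@H:9]1CC#N`. Here N4-C7 forms and N8-C9 forms: the aryl-bearing nitrogen meets the methyl-bearing carbon. Path 2 is drawn as `Fc1ccc([N:4]=[N+:6]=[N-:8])cc1.C/[CH:7]=[CH:9]\CC#N>>C[C@H:7]1[N:8]=[N:6][N:4](c2ccc(F)cc2)[C@H:9]1CC#N`. Here N4-C9 forms and N8-C7 forms: the aryl-bearing nitrogen meets the cyanomethyl-bearing carbon. On both paths C7-C9 drops to a single bond and N4-N6 drops to a single bond. The two paths differ in which alkene carbon meets which end of the azide.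

From the structures one would expect the polarisation of the double bond to choose between them. The forecaster reasoned that the methyl group would push occupied pi density toward C9. It reasoned that the cyano group would act only weakly through its saturated carbon. The forecaster mistakenly assumed that N4 would be the electrophilic end of the azide and that N8 would be the nucleophilic end; in an azide the substituted nitrogen is the nucleophilic end and the unsubstituted terminal nitrogen the electrophilic one. From that mistaken premise it reasoned that N4 should bond to C9 and that N8 should reach C7. The forecaster judged that bringing the aryl ring and the cyanomethyl group together would carry a penalty smaller than this supposed electronic preference. The forecaster expected that path 2 would have the lower barrier, and it guessed a size for the gap.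

Unless the sentence names something else, read every energy as electronic energy at ωB97M-V/def2-TZVP on geometries from B3LYP-D3(BJ)/def2-SVP in the gas phase and every barrier as measured from the separated molecules. On the two barriers, the blind forecast that path 2 would have the lower barrier does not hold: the barrier in electronic energy above the separated molecules at ωB97M-V/def2-TZVP//B3LYP-D3(BJ)/def2-SVP in the gas phase on path 2, 19.0 kcal/mol, is higher than that on path 1, 17.3 kcal/mol. The blind forecast of 1.5 kcal/mol for the gap by which path 2 would lie below the other, both barriers taken in electronic energy above the separated molecules at ωB97M-V/def2-TZVP//B3LYP-D3(BJ)/def2-SVP in the gas phase, came out 3.2 kcal/mol too large. In the calculation, the barrier in electronic energy above the separated molecules at ωB97M-V/def2-TZVP//B3LYP-D3(BJ)/def2-SVP in the gas phase of path 1 lies 1.7 kcal/mol below that of path 2. Path 1 is favoured over path 2, of the paths computed.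

Each optimised transition state holds the reacting atoms in a ring of five atoms, and the two forming bonds are the distances to read there. For the progress of these bonds, the bond orders are of Wiberg's kind, in the IAO basis, at B3LYP-D3(BJ)/def2-SVP. On the path that pairs N4 with C7, N4-C7 at the transition state of path 1, 2.18 Å, is longer than N8-C9, 2.10 Å. On the path that pairs N4 with C9, N8-C7 at the transition state of path 2, 2.08 Å, is shorter than N4-C9, 2.18 Å. Across the two saddle points, the transition state is early in both paths. The two paths are about the same in the mean share of their change in bond order that the two forming bonds have made and the synchronicity, all at the transition state.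

The ring products are `C[C@H]1[C@@H](CC#N)N=NN1c1ccc(F)cc1` on path 1 and `C[C@H]1N=NN(c2ccc(F)cc2)[C@H]1CC#N` on path 2. For these two rings, the reaction energy in electronic energy between the separate, relaxed molecules of the two sides at ωB97M-V/def2-TZVP//B3LYP-D3(BJ)/def2-SVP in the gas phase on path 2, -31.7 kcal/mol, and that on path 1, -32.3 kcal/mol, are about the same. Back at the two saddle points, the barrier in electronic energy above the separated molecules at B3LYP-D3(BJ)/def2-SVP in the gas phase on path 2, 12.3 kcal/mol, is higher than that on path 1, 10.7 kcal/mol.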